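`CC(C)/[CH:6]=[S+:9]/[O-:2].C[C:5](C=O)=[CH2:1]`

Five atoms make up the ring in which the bonds change: C6, S9, O2, C5 and C1, in that order round the ring, and the calculation has this ring in an endo transition state, with the aldehyde's carbonyl group s-trans to the C1-C5 double bond. The reaction as drawn is `CC(C)/[CH:6]=[S+:9]/[O-:2].C[C:5](C=O)=[CH2:1]>>CC(C)[C@H:6]1[S:9][O:2][C@@:5](C)(C=O)[CH2:1]1`. The step drawn here, read from left to right, is a 1,3-dipolar cycloaddition of a sulfine (a thiocarbonyl oxide) to an alkene.

Take the two partners in turn. On the left stands the sulfine: C6 carries one hydrogen and an isopropyl group and is double-bonded to S9, S9 has the formal positive charge, and O2, joined to S9, has the formal negative charge. The other partner is an alkene: C1 is a bare methylene end, double-bonded to C5, and C5 carries a methyl group and an aldehyde group. Reading across to the right-hand side, two bonds form: C6-C1 and O2-C5. C6-S9 drops to a single bond, and C1-C5 drops to a single bond. The drawn product has a five-membered ring in which sulfur and oxygen stand next to each other. C6 still carries the isopropyl group, and C5 still carries the methyl group and the aldehyde group.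

What a chemist planning this step needs from the calculation is the place of the transition state, its height, and the timing of the two new bonds. Some ground rules for the numbers: energies are given in electronic energy at B3LYP-D3(BJ)/def2-SVP in the gas phase, unless something else is named, and a barrier is counted from the complex of the two partners. Likewise, the bond orders are of Wiberg's kind, in the IAO basis and the charges are IAO charges.

The pairs to watch are C6 with C1 and O2 with C5. In the calculation, 1% into the stretch of the path in which the bonds change, the electronic energy at B3LYP-D3(BJ)/def2-SVP in the gas phase stands at 4.6 kcal/mol above the complex of the two partners; C6-C1 is 2.61 Å long (bond order 0.08), O2-C5 is 2.70 Å long (0.04).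

Where on the path does the transition state lie? The transition state comes at 36% of the stretch of the path in which the bonds change, and judged by how far the bond changes have come, the transition state is early. How high does it stand? The computed climb comes out as a barrier of 10.8 kcal/mol in electronic energy above the complex of the two partners at B3LYP-D3(BJ)/def2-SVP in the gas phase. Beside it stands a barrier of 19.8 kcal/mol in electronic energy above the complex of the two partners at ωB97M-V/def2-TZVP//B3LYP-D3(BJ)/def2-SVP in the gas phase.

Do the two new bonds form in step, or one after the other? Along the path C6-C1 changes before O2-C5. Which of them has come further at the transition state? At the transition state, C6-C1 is further along than O2-C5. Bond by bond, C6-C1 reaches half of its change at 40% of the stretch of the path in which the bonds change, and O2-C5 reaches half of its change at 67% of that stretch.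

Now C6-C1 and O2-C5 once more. Along the computed path, 97% into the stretch of the path in which the bonds change, the electronic energy at B3LYP-D3(BJ)/def2-SVP in the gas phase stands at 22.9 kcal/mol below the complex of the two partners; C6-C1 is 1.55 Å long (bond order 0.99), O2-C5 is 1.61 Å long (0.81). The point at 97% of that stretch is not the path's end: its energy stands 10.7 kcal/mol above the minimum at the product end of the path. The calculation gives the step a reaction energy of -33.6 kcal/mol in electronic energy between the minima at the two ends of the path at B3LYP-D3(BJ)/def2-SVP in the gas phase. A basis as small as def2-SVP describes oxidised sulfur poorly. This step's reaction energy is better taken from ωB97M-V/def2-TZVP, which on the same geometries gives -29.1 kcal/mol.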